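`[H]/N=[C:4](/C)[C@H:6](O)[C@@H:8](N)[OH:7]`

You begin with the ring of four reacting atoms at the saddle point: C4, C6, C8 and O7. Which molecule holds them? The step as drawn is `[H]/N=[C:4](/C)[C@H:6](O)[C@@H:8](N)[OH:7]>>N/[CH:8]=[CH:6]/O.[H]/N=[C:4](/C)[OH:7]`. In this step, as in every member of its class, a carbon-oxygen bond forms, a carbon-carbon bond breaks, a carbon-oxygen bond breaks and a carbon-carbon single bond becomes a double bond; the members are steps that start from one molecule, all from two public data sets and recomputed here. The class takes in which changing bonds share an atom and leaves out all else in a structure; in size the members go up to 10 non-hydrogen atoms.

Read the reactant with me. It is one open chain of four carbons, counted from the methyl group on C4 through C6 to C8. What does C4 carry? The methyl group, a double bond to a nitrogen that bears one hydrogen, and its single bond to C6. C6 is a stereocentre with a hydroxyl group and one hydrogen. C8, also a stereocentre, has an amino group, one hydrogen, and O7, the oxygen of a second hydroxyl group. And what changes among the four atoms? C4-O7 forms, C6-C4 breaks, C8-O7 breaks and C6-C8 rises to a double bond. You end with two molecules. One is `N/[CH:8]=[CH:6]/O`: C8 now bears the amino group and one hydrogen, C6 the hydroxyl group and one hydrogen, and the two groups stand trans across their double bond, as drawn. The other is `[H]/N=[C:4](/C)[OH:7]`: C4 now bears O7 as a hydroxyl group in place of C6, beside the methyl group and the doubly bonded nitrogen.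

Measured from the minimum at the reactant end of the path, the two barriers share one level, B3LYP-D3(BJ)/def2-SVP, which also gave geometries and harmonic frequencies; the gas counts as ideal, 1 atm, 298.15 K; in this class one molecule passes through the saddle point. Three terms lead from the electronic barrier to the free energy of activation: zero-point energy, thermal enthalpy, and minus the temperature times the entropy, each as a change. -2.5 kcal/mol: that is the correction of this step, whose barrier is 62.9 kcal/mol in electronic energy and 60.4 kcal/mol in free energy. Four in five of 325 counted steps of the class show a correction from -4.6 kcal/mol to -1.5 kcal/mol, median -2.8 kcal/mol; this step's correction lies inside that range. Taking 2.8 kcal/mol off the electronic barrier of each of these steps gave the one in free energy to within 1.8 kcal/mol in at least four cases in five: the margin to keep. Tried on this step: 62.9 kcal/mol with 2.8 kcal/mol taken off comes to 60.1 kcal/mol; the calculation gives 60.4 kcal/mol: 0.3 kcal/mol off, inside the margin.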